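Class, start with what sits on the reacting atoms in `O=[C:1]=[C:9](F)F.c1csc([C:7]#[CH:4])c1>>O=[C:1]1[C:9](F)(F)[CH:4]=[C:7]1c1cccs1`. On the ketene side, C1 carries the oxygen and C9 carries two fluorines, and a double bond joins these two carbons. On the alkyne side, C4 and C7 are the two ends of a triple bond: C4 carries a hydrogen, and C7 carries a five-membered ring with a sulfur atom in it. Now turn to the right-hand side of the arrow. The product holds a four-membered carbon ring. What has to change? C9-C4 forms, C1-C7 forms, C9-C1 drops to a single bond, and C4-C7 drops to a double bond. The oxygen stays on C1 and the fluorines stay on C9.

As drawn, from left to right, this step is a [2+2] cycloaddition of a ketene with an alkyne to a cyclobutenone.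

Three things are open. How high is the barrier of this step? From which starting point do you count it? And what happens to the number when you change the level of theory?

You need a convention before any energy: unless something else is named, an energy here is an electronic energy at ωB97M-V/def2-TZVP on geometries from B3LYP-D3(BJ)/def2-SVP in the gas phase and a barrier is counted from the separated molecules. This saddle point then has a barrier that comes to 9.5 kcal/mol in electronic energy above the separated molecules at ωB97M-V/def2-TZVP//B3LYP-D3(BJ)/def2-SVP in the gas phase.

What about the other starting point? The two partners also form a complex at the reactant end of the path, and that minimum is a starting point of its own. From there the same saddle point has a barrier that comes to 12.6 kcal/mol in electronic energy above the complex of the two partners at ωB97M-V/def2-TZVP//B3LYP-D3(BJ)/def2-SVP in the gas phase. How far apart do the two zeros lie at the level of the geometries? Counted from the complex of the two partners the barrier in electronic energy at B3LYP-D3(BJ)/def2-SVP in the gas phase is 5.1 kcal/mol higher than counted from the separated molecules. Keep basis-set superposition in mind: with a double-zeta basis, partners that sit close use each other's basis functions, so the complex and the saddle point both come out a few kcal/mol too low relative to the separated molecules.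

Now keep the zero at the separated molecules, keep the geometries, and change only the level. What does each one give? With the saddle point and the minima on both sides kept as optimised at B3LYP-D3(BJ)/def2-SVP, the barrier in electronic energy above the separated molecules in the gas phase comes to 5.1 kcal/mol at B3LYP-D3(BJ)/def2-SVP, 6.9 kcal/mol at M06-2X/6-31G(d), 9.7 kcal/mol at ωB97X-D/6-311+G(d,p) and 9.5 kcal/mol at ωB97M-V/def2-TZVP. And what is each shift against the level of the geometries? With B3LYP-D3(BJ)/def2-SVP as the reference, M06-2X/6-31G(d)//B3LYP-D3(BJ)/def2-SVP gives a barrier, counted from the separated molecules, that is 1.8 kcal/mol higher, in electronic energy in the gas phase. Next, with B3LYP-D3(BJ)/def2-SVP as the reference, ωB97X-D/6-311+G(d,p)//B3LYP-D3(BJ)/def2-SVP gives a barrier, counted from the separated molecules, that is 4.6 kcal/mol higher, in electronic energy in the gas phase.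

Where does the step lead, once the four-membered ring is closed? The step has a reaction energy of -70.7 kcal/mol in electronic energy between the minima at the two ends of the path at B3LYP-D3(BJ)/def2-SVP in the gas phase. The calculation finds a reaction energy of -72.0 kcal/mol in electronic energy between the minima at the two ends of the path at ωB97M-V/def2-TZVP//B3LYP-D3(BJ)/def2-SVP in the gas phase.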